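In `COC(=O)[C:8]1=[CH:5][C@H:1]2[C@@H](C(N)=O)C[C@@H:9]1[O:7][C:2]2=O>>COC(=O)[C:8]1=[CH:9]C[C@H](C(N)=O)[CH:1]=[CH:5]1.O=[C:2]=[O:7]` two bonds have to break: C1-C2, which ties the carbonyl carbon C2 to the ring carbon C1, and C9-O7, which ties the ring carbon C9 to the ester oxygen O7. The reactant is one molecule with a six-membered carbon ring, and a cyclic ester unit of one carbon and one oxygen links two of its ring atoms. The ring runs from C1 through C5 and C8 to C9, then through a methylene carbon and a carbon bearing a primary amide group back to C1. C5 and C8 share the one double bond of this ring; C5 bears a hydrogen and C8 carries a methyl ester group. C1 and C9 each bear one hydrogen, the amide-bearing carbon is bonded to C1, and the ester-bearing C8 is bonded to C9. C2 departs with both its oxygens as carbon dioxide, and O7-C2 rises to a double bond. In the ring, C1-C5 rises to a double bond, C8-C9 rises to a double bond, and C5-C8 drops to a single bond. The product ring is a conjugated diene, with C1 and C9 each now bearing one hydrogen and two ring neighbours. A card (a summary in numbers, counted over reactions of one class) of this reaction's class rests on 57 reactions that we have computed ourselves; each is, as drawn, a retro-Diels-Alder loss of carbon dioxide from the bicyclic adduct of a 2-pyrone and an alkene; these reactions all start from the adduct of 2-pyrone, methyl 2-pyrone-3-carboxylate or methyl 2-pyrone-5-carboxylate, and a monosubstituted alkene. The setting: electronic energy, ωB97M-V/def2-TZVP//B3LYP-D3(BJ)/def2-SVP, the gas phase; a barrier is measured from the minimum at the reactant end of the path. Half of the card's barriers lie under 38.5 kcal/mol, half over it; the middle eight tenths reach from 35.9 kcal/mol to 39.8 kcal/mol. For a member left out, the estimate by the others' median lies 1.1 kcal/mol from its calculated barrier on the mean; it comes within two kcal/mol for 81% of the members. Estimated from the other members alone, this reaction's barrier is 38.5 kcal/mol. 36.8 kcal/mol is the barrier from this reaction's own calculation. Against the card's middle eight tenths this barrier lies inside the span. Estimate and calculation lie 1.7 kcal/mol apart, the estimate too high; on the mean the card errs by 1.1 kcal/mol, so this miss is the larger. At the saddle point, for C1-C2 the card's middle eight tenths run from 1.79 Å to 1.84 Å, the card's estimate is 1.83 Å, the calculated length 1.81 Å; for C9-O7 the card's middle eight tenths run from 2.12 Å to 2.19 Å, the card's estimate is 2.14 Å, the calculated length 2.17 Å.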